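`O=[c:1]1[o:3][n:9][c:5]([CH2:2]c2ccc(-c3ccccc3F)cc2)[o:4]1`

I start with what is drawn. The ring has five atoms: C1, O3, N9, C5 and O4. C1 carries a carbonyl oxygen and sits between the two ring oxygens. N9 stands between O3 and C5. C5 carries C2, a methylene carbon. C2 is tied to a benzene ring, and that ring bears a second benzene ring with a fluorine on it.

Now the step as drawn: `O=[c:1]1[o:3][n:9][c:5]([CH2:2]c2ccc(-c3ccccc3F)cc2)[o:4]1>>O=[C:1]=[O:3].Fc1ccccc1-c1ccc([CH2:2][N:9]=[C:5]=[O:4])cc1`.

The step drawn here, read from left to right, is a loss of carbon dioxide from a dioxazolone to an isocyanate (the Lossen type).

I read the changes off the two sides. C2-N9 forms. C2-C5 breaks. N9-O3 breaks. C1-O4 breaks. So C2 moves from C5 to N9, and carbon dioxide leaves with C1, O3 and the carbonyl oxygen.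

Before any number, I take the view from the structures alone. The forecaster reasoned that the saddle point had to stretch two ring bonds while the C2 shift began. The forecaster judged that this ring class needed heating. The forecaster assumed that a concerted migration would ease the climb somewhat. The forecaster argued that a weak nitrogen-oxygen bond would be traded for the very strong bonds of the two products. The reaction energy should be strongly negative.

Now I need an energy. Barriers are counted from the reactant at its lowest located minimum; unless something else is named they are given in electronic energy, in the gas phase, at ωB97M-V/def2-TZVP//B3LYP-D3(BJ)/def2-SVP. For this step the calculation gives a barrier in electronic energy above the reactant at its lowest located minimum at ωB97M-V/def2-TZVP//B3LYP-D3(BJ)/def2-SVP in the gas phase that comes to 41.8 kcal/mol.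

The blind forecast of 32.0 kcal/mol for the barrier in electronic energy above the reactant at its lowest located minimum at ωB97M-V/def2-TZVP//B3LYP-D3(BJ)/def2-SVP in the gas phase came out 9.8 kcal/mol too low.

Next I ask where the count begins. The path has a minimum of its own at the reactant end. That start yields a barrier in electronic energy above the minimum at the reactant end of the path at ωB97M-V/def2-TZVP//B3LYP-D3(BJ)/def2-SVP in the gas phase that comes to 41.8 kcal/mol.

Now I keep the structures and swap the method. With the saddle point and the minima on both sides kept as optimised at B3LYP-D3(BJ)/def2-SVP, the barrier in electronic energy above the reactant at its lowest located minimum in the gas phase comes to 37.2 kcal/mol at B3LYP-D3(BJ)/def2-SVP, 36.7 kcal/mol at B3LYP-D3(BJ)/6-31G(d), 33.8 kcal/mol at B3LYP-D3(BJ)/def2-TZVP, 42.6 kcal/mol at ωB97X-D/def2-TZVP and 41.8 kcal/mol at ωB97M-V/def2-TZVP.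

I take the swaps one at a time. One swap: in electronic energy in the gas phase, the change from B3LYP-D3(BJ)/def2-SVP to B3LYP-D3(BJ)/6-31G(d)//B3LYP-D3(BJ)/def2-SVP moves the barrier, counted from the reactant at its lowest located minimum, by 0.4 kcal/mol, which counts as about the same. Another swap: in electronic energy in the gas phase, the change from B3LYP-D3(BJ)/def2-SVP to B3LYP-D3(BJ)/def2-TZVP//B3LYP-D3(BJ)/def2-SVP lowers the barrier, counted from the reactant at its lowest located minimum, by 3.3 kcal/mol. The third swap goes to a different functional, and in electronic energy in the gas phase, the change from B3LYP-D3(BJ)/def2-SVP to ωB97X-D/def2-TZVP//B3LYP-D3(BJ)/def2-SVP raises the barrier, counted from the reactant at its lowest located minimum, by 5.4 kcal/mol.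

Last, I put a continuum around the molecule. I begin with one solvent and its two models. Going from the gas phase to a conductor-like polarizable continuum model of toluene at B3LYP-D3(BJ)/def2-SVP, in electronic energy, moves the barrier, counted from the reactant at its lowest located minimum, by 0.6 kcal/mol, which counts as about the same. Going from the gas phase to the SMD (solvation model based on density) continuum model of toluene at B3LYP-D3(BJ)/def2-SVP, in electronic energy, moves the barrier, counted from the reactant at its lowest located minimum, by 0.7 kcal/mol, which counts as about the same.

The second solvent gets the same two models. Going from the gas phase to a conductor-like polarizable continuum model of acetonitrile at B3LYP-D3(BJ)/def2-SVP, in electronic energy, raises the barrier, counted from the reactant at its lowest located minimum, by 1.1 kcal/mol. Going from the gas phase to the SMD (solvation model based on density) continuum model of acetonitrile at B3LYP-D3(BJ)/def2-SVP, in electronic energy, raises the barrier, counted from the reactant at its lowest located minimum, by 1.3 kcal/mol.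

That leaves where the step leads. I get a reaction energy in electronic energy between the minima at the two ends of the path at ωB97M-V/def2-TZVP//B3LYP-D3(BJ)/def2-SVP in the gas phase that comes to -40.4 kcal/mol. I also note a reaction energy in electronic energy between the minima at the two ends of the path at B3LYP-D3(BJ)/def2-SVP in the gas phase that comes to -45.7 kcal/mol. I finish with a reaction energy in electronic energy between the separate, relaxed molecules of the two sides at ωB97M-V/def2-TZVP//B3LYP-D3(BJ)/def2-SVP in the gas phase that comes to -35.2 kcal/mol.

The blind forecast of -65.0 kcal/mol for the reaction energy in electronic energy between the separate, relaxed molecules of the two sides at ωB97M-V/def2-TZVP//B3LYP-D3(BJ)/def2-SVP in the gas phase came out 29.8 kcal/mol too low.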